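The step is `O=[c:4]1[o:9][c:2](-c2ccccc2)[n:8][n:6]1-c1cccc(Cl)c1>>O=[C:4]=[O:9].Clc1cccc([N-:6][N+:8]#[C:2]c2ccccc2)c1`. The ring of the reactant has five members, and three of its atoms carry a substituent. A phenyl group sits on C2, a meta-chlorophenyl group sits on N6, and an exocyclic carbonyl oxygen sits on C4. N8 carries no substituent and lies between C2 and N6. O9 also carries none and lies between C2 and C4. C4 is thus bonded to both ring heteroatoms N6 and O9, and C2 is bonded to O9 and N8.

The right-hand side holds two separate species. One is `O=[C:4]=[O:9]`, carbon dioxide, built from C4, O9 and the carbonyl oxygen. The other, `Clc1cccc([N-:6][N+:8]#[C:2]c2ccccc2)c1`, is a nitrile imine, an open chain that runs from the chlorinated aryl group through N6 and N8 to C2 and on to the phenyl group. It is drawn with a negative formal charge on N6 and a positive formal charge on N8.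

To get from one side to the other, two ring bonds must break, C2-O9 and N6-C4. These two are the only links between the unit of C4 and O9 and the chain of N6, N8 and C2, so the ring opens on both sides of that unit and the unit departs as a separate molecule. The bond between the two nitrogens stays in place. How high does the saddle point between these two sides lie?

No structure was relaxed in a solvent: each number there rests on single points at the gas-phase geometries and is set against the gas phase; energies are electronic, at B3LYP-D3(BJ)/def2-SVP, the barrier counted from the minimum at the reactant end of the path; 0.5 kcal/mol or less counts as about the same. The calculation finds a barrier of 53.2 kcal/mol in the gas phase. Acetonitrile lowers the barrier by 2.4 kcal/mol in the conductor-like model and lowers it by 2.1 kcal/mol in SMD. The exocyclic oxygen on C4 remains on C4 in `O=[C:4]=[O:9]`. Toluene lowers the barrier by 1.2 kcal/mol in the conductor-like model and lowers it by 1.0 kcal/mol in SMD. The phenyl group on C2 and the meta-chlorophenyl group on N6 both remain in place in `Clc1cccc([N-:6][N+:8]#[C:2]c2ccccc2)c1`. In the conductor-like model the barrier comes out 1.2 kcal/mol lower in acetonitrile than in toluene. Charges are IAO charges. The labelled atoms are the ring atoms of the reactant as drawn, C2, O9, C4, N6 and N8: C2-O9 and N6-C4 break, C4-O9 rises to a double bond, and C2-N8, drawn double in the ring, is drawn triple in the nitrile imine. At the transition state the labelled atoms bear about as much charge, signs aside, as at the reactant end of the path. In every 100 steps computed alike whose labelled atoms bear about as much charge, signs aside, at the transition state, acetonitrile in the conductor-like model lowers the barrier in 46, raises it in 18 and leaves it about the same in 36: this step belongs to the 46 with the lower barrier; in SMD acetonitrile lowers this step's barrier.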